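Question: what does "the barrier" of the addition of `[CH:6]#[N+:8][NH-:7]` to `[CH2:4]=[CH:9]COC` mean, and which numbers can carry that name?

Answer. The bonds change in a ring of five atoms: C6, N8 and N7 of the three-atom partner, C9 and C4 of the alkene. As drawn in `[CH:6]#[N+:8][NH-:7].COC[CH:9]=[CH2:4]>>COC[C@H:9]1[NH:7][N:8]=[CH:6][CH2:4]1`, C6-C4 forms and N7-C9 forms, which gives the product `COC[C@@H:9]1[CH2:4][CH:6]=[N:8][NH:7]1`. C9 carries the methoxymethyl group, and C4 is the methylene end. C4-C9 drops to a single bond, and C6-N8 drops from a triple to a double bond. How high does the saddle point of this ring closure lie, and how does the answer depend on what is counted?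

A convention comes before any number: barriers are counted from the separated molecules; unless something else is named they are given in electronic energy, in the gas phase, at ωB97M-V/def2-TZVP//B3LYP-D3(BJ)/def2-SVP. With it, the calculation finds a barrier in electronic energy above the separated molecules at ωB97M-V/def2-TZVP//B3LYP-D3(BJ)/def2-SVP in the gas phase that comes to 7.1 kcal/mol.

Now the kind of energy. Zero-point energy is the vibrational energy that a molecule keeps even in its lowest vibrational state. With it included, the same saddle point has a barrier in electronic energy with zero-point energy above the separated molecules at ωB97M-V/def2-TZVP//B3LYP-D3(BJ)/def2-SVP in the gas phase that comes to 8.7 kcal/mol. The next kind yields a barrier in enthalpy above the separated molecules at ωB97M-V/def2-TZVP//B3LYP-D3(BJ)/def2-SVP in the gas phase that comes to 8.0 kcal/mol. As for the shift behind that value, going from electronic energy to enthalpy at B3LYP-D3(BJ)/def2-SVP in the gas phase moves the barrier, counted from the separated molecules, by 0.9 kcal/mol, which counts as about the same. What does the free energy do? Here going from electronic energy to free energy (harmonic, 1 atm) at B3LYP-D3(BJ)/def2-SVP in the gas phase raises the barrier, counted from the separated molecules, by 13.1 kcal/mol. The result is a barrier in free energy (harmonic, 1 atm) above the separated molecules at ωB97M-V/def2-TZVP//B3LYP-D3(BJ)/def2-SVP in the gas phase that comes to 20.2 kcal/mol. Treating the low modes differently, one obtains a barrier in free energy (low modes after Grimme, 1 atm) above the separated molecules at ωB97M-V/def2-TZVP//B3LYP-D3(BJ)/def2-SVP in the gas phase that comes to 20.5 kcal/mol. A change of the standard state leads to a barrier in free energy (harmonic, 1 M) above the separated molecules at ωB97M-V/def2-TZVP//B3LYP-D3(BJ)/def2-SVP in the gas phase that comes to 18.3 kcal/mol. Both changes at once leave a barrier in free energy (low modes after Grimme, 1 M) above the separated molecules at ωB97M-V/def2-TZVP//B3LYP-D3(BJ)/def2-SVP in the gas phase that comes to 18.6 kcal/mol.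

Now the level of theory, with the geometries kept as they are. Side by side, the barrier in electronic energy above the separated molecules in the gas phase, always with the saddle point and the minima on both sides as optimised at B3LYP-D3(BJ)/def2-SVP, comes to 3.8 kcal/mol at B3LYP-D3(BJ)/def2-SVP, 7.7 kcal/mol at B3LYP/6-31G(d), 8.2 kcal/mol at M06-2X/def2-TZVP, 6.4 kcal/mol at ωB97X-D/6-311+G(d,p) and 7.1 kcal/mol at ωB97M-V/def2-TZVP. Each of the other levels can be set against the one that supplied the geometries. For one of them, in electronic energy in the gas phase, the change from B3LYP-D3(BJ)/def2-SVP to B3LYP/6-31G(d)//B3LYP-D3(BJ)/def2-SVP raises the barrier, counted from the separated molecules, by 3.9 kcal/mol. For another, in electronic energy in the gas phase, the change from B3LYP-D3(BJ)/def2-SVP to M06-2X/def2-TZVP//B3LYP-D3(BJ)/def2-SVP raises the barrier, counted from the separated molecules, by 4.4 kcal/mol. Finally, in electronic energy in the gas phase, the change from B3LYP-D3(BJ)/def2-SVP to ωB97X-D/6-311+G(d,p)//B3LYP-D3(BJ)/def2-SVP raises the barrier, counted from the separated molecules, by 2.6 kcal/mol.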